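Let us start with what stands on the board. The reactant is `C[Se@@:5]([CH2:8][CH:6]=[CH2:1])=[O:3]`. Selenium Se5 carries three things: a methyl group, the oxygen O3 drawn with a double bond to it, and the methylene carbon C8. C8 is joined to C6, and C6 is drawn with a double bond to the terminal methylene C1. So we have an allyl group hanging on a selenium that also bears an oxygen, and that oxygen has nothing else attached to it.

Now the product, `C[Se:5][O:3][CH2:1][CH:6]=[CH2:8]`. Here O3 sits between Se5 and C1, and the terminal methylene of the allyl group is now C8. Reading the two drawings against each other gives us the list of changes. C1-O3 forms. C8-Se5 breaks. C6-C8 rises to a double bond, C1-C6 drops to a single bond, and Se5-O3 drops to a single bond. The methyl group on selenium is the same on both sides. Counting the reacting atoms, we go from O3 to Se5 to C8 to C6 to C1 and back to O3, and at the saddle point these atoms form a ring of five.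

The saddle point and the minima on both sides were optimised at B3LYP-D3(BJ)/def2-SVP, and the other levels are single points on those structures. What is open, then? How high is the barrier of this step? How much does that number move when we keep the structures and change the level? And which way does it move?

Before any energy goes on the board we fix the convention: what follows is electronic energy at B3LYP-D3(BJ)/def2-SVP in the gas phase wherever nothing else is named, with each barrier counted from the reactant at its lowest located minimum.

We take the shifts in turn, beginning with the other level that has the same basis set. The calculation finds that, in electronic energy in the gas phase, the change from B3LYP-D3(BJ)/def2-SVP to PBE0-D3(BJ)/def2-SVP//B3LYP-D3(BJ)/def2-SVP raises the barrier, counted from the reactant at its lowest located minimum, by 2.8 kcal/mol. For the remaining level the calculation finds that, in electronic energy in the gas phase, the change from B3LYP-D3(BJ)/def2-SVP to M06-2X/def2-TZVP//B3LYP-D3(BJ)/def2-SVP raises the barrier, counted from the reactant at its lowest located minimum, by 8.3 kcal/mol.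

With the shifts written down, we can put the barriers themselves underneath, in the same order. At the geometry's own level the calculation gives a barrier of 9.2 kcal/mol in electronic energy above the reactant at its lowest located minimum at B3LYP-D3(BJ)/def2-SVP in the gas phase. Next to it the calculation gives a barrier of 12.0 kcal/mol in electronic energy above the reactant at its lowest located minimum at PBE0-D3(BJ)/def2-SVP//B3LYP-D3(BJ)/def2-SVP in the gas phase. In the last place on our line the calculation gives a barrier of 17.5 kcal/mol in electronic energy above the reactant at its lowest located minimum at M06-2X/def2-TZVP//B3LYP-D3(BJ)/def2-SVP in the gas phase.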